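Student: What is made and what is lost, bond by bond, when this azimine meets this alkyne?

Tutor: Read the groups at the reacting atoms off the drawing: `COC(=O)[N-:7]/[N+:8](C)=[N:6]/C.FC(F)[C:5]#[CH:4]>>COC(=O)[N:7]1[N:8](C)[N:6](C)[CH:4]=[C:5]1C(F)F`. The step drawn here, read from left to right, is a 1,3-dipolar cycloaddition of an azimine to an alkyne.

The azimine is a chain of three nitrogens, N7, N8 and N6. N7, at one end, carries the formal negative charge and a methoxycarbonyl group. N8, in the middle, carries the formal positive charge and a methyl group. N6, at the other end, carries a methyl group and is joined to N8 by a double bond. The alkyne has a triple bond between C4, which bears a hydrogen, and C5, which bears the difluoromethyl group. The product is a single molecule with a ring of five atoms, three nitrogens and two carbons, and it bears no formal charge. N6-C4 and N7-C5 are the two new bonds on the product side. None of the drawn bonds is gone outright: N6-N8 drops to a single bond, and C4-C5 drops to a double bond.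

Each reaction energy is taken between the separate, relaxed molecules of the two sides; the energies are electronic, in the gas phase; only the level of the energy changes: the geometries are those of B3LYP-D3(BJ)/def2-SVP. For this step the calculation gives a reaction energy of -62.8 kcal/mol at B3LYP/def2-SVP and of -70.0 kcal/mol at B3LYP-D3(BJ)/def2-SVP: a shift of -7.2 kcal/mol. For this class (413 counted steps), the median shift is -8.1 kcal/mol, with eight of ten between -9.8 kcal/mol and -6.8 kcal/mol; among those counted, this step lies inside that span. With a further step of this class in hand, the class's rule gives its reaction energy at B3LYP-D3(BJ)/def2-SVP as the one at B3LYP/def2-SVP less 8.1 kcal/mol; the margin is 1.7 kcal/mol (how far the span above reaches from its median); such a margin covers the move from one level to the other and says nothing of the error left at the second. Applied to this step, the rule turns -62.8 kcal/mol into -70.9 kcal/mol (less 8.1 kcal/mol), where B3LYP-D3(BJ)/def2-SVP gives -70.0 kcal/mol, 0.9 kcal/mol away, inside the margin. With the geometries unchanged, a better level, ωB97M-V/def2-TZVP, gives this step a reaction energy of -67.7 kcal/mol.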